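Start with what hangs on the reacting atoms: `CO[C:7]([O:6][C@@H:4](c1ccncc1)[CH:5]=[CH2:8])=[CH2:2]>>CO[C:7](=[O:6])[CH2:2][CH2:8]/[CH:5]=[CH:4]\c1ccncc1`. C7 carries a methoxy group, the methylene end C2 and O6. O6 links C7 to C4. C4 carries a hydrogen and a pyridine ring, joined through the ring carbon opposite the nitrogen. C4 also carries C5, and C5 and C8 make up a vinyl group. Reading across to the product, the C2-C8 bond forms and the O6-C4 bond breaks. C7-O6 rises to a double bond, the ester carbonyl, while C2-C7 drops to a single bond. C4-C5 rises to a double bond and C5-C8 drops to a single bond, which leaves a cis alkene on the pyridine ring.

The step drawn here, read from left to right, is a Claisen-type [3,3]-sigmatropic rearrangement of an allyl vinyl or allyl aryl ether, sulfide or amine.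

The saddle point in the calculation has a ring of six reacting atoms in a boat shape.

From the structures one would expect a strong driving force. An ester carbonyl would replace a carbon-carbon double bond of the ketene acetal. The new alkene should also gain from conjugation with the pyridine ring. The forecaster reasoned that the cis arrangement would give some of that gain back.

For the barrier, the forecaster thought that the ketene acetal would be a good donor at C2. The step should then be easier than for a plain allyl vinyl ether. The forecaster judged that a boat would cost extra over a chair. It reasoned that the pyridine ring would temper that penalty by weakening the breaking bond at C4.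

Now for real energies: the level is ωB97M-V/def2-TZVP//B3LYP-D3(BJ)/def2-SVP in the gas phase, the energies are given in electronic energy and a barrier is counted from the reactant at its lowest located minimum, unless something else is named. The calculation puts the climb at a barrier of 27.7 kcal/mol above the reactant at its lowest located minimum, in electronic energy at ωB97M-V/def2-TZVP//B3LYP-D3(BJ)/def2-SVP in the gas phase.

The blind forecast of 30.0 kcal/mol for the barrier in electronic energy above the reactant at its lowest located minimum at ωB97M-V/def2-TZVP//B3LYP-D3(BJ)/def2-SVP in the gas phase was 2.3 kcal/mol too high.

That bare figure is one way to quote the climb. With zero-point energy in the count, the step shows a barrier of 26.4 kcal/mol above the reactant at its lowest located minimum, in electronic energy with zero-point energy at ωB97M-V/def2-TZVP//B3LYP-D3(BJ)/def2-SVP in the gas phase. Next comes a barrier of 26.1 kcal/mol above the reactant at its lowest located minimum, in enthalpy at ωB97M-V/def2-TZVP//B3LYP-D3(BJ)/def2-SVP in the gas phase.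

The figure a chemist ties to the rate of a step comes next.

The harmonic treatment gives a barrier of 27.3 kcal/mol above the reactant at its lowest located minimum, in free energy (harmonic, 1 atm) at ωB97M-V/def2-TZVP//B3LYP-D3(BJ)/def2-SVP in the gas phase. A different handling of the low modes gives a barrier of 26.8 kcal/mol above the reactant at its lowest located minimum, in free energy (low modes after Grimme, 1 atm) at ωB97M-V/def2-TZVP//B3LYP-D3(BJ)/def2-SVP in the gas phase. The other standard state brings a barrier of 27.3 kcal/mol above the reactant at its lowest located minimum, in free energy (harmonic, 1 M) at ωB97M-V/def2-TZVP//B3LYP-D3(BJ)/def2-SVP in the gas phase and a barrier of 26.8 kcal/mol above the reactant at its lowest located minimum, in free energy (low modes after Grimme, 1 M) at ωB97M-V/def2-TZVP//B3LYP-D3(BJ)/def2-SVP in the gas phase.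

From where is all this counted? The minimum at the reactant end of the path is a starting point of its own. Counted from there, the step needs a barrier of 19.4 kcal/mol above the minimum at the reactant end of the path, in electronic energy at ωB97M-V/def2-TZVP//B3LYP-D3(BJ)/def2-SVP in the gas phase.

That leaves where the step leads. The calculation has a reaction energy that comes to -36.8 kcal/mol between the reactant and the product, each at its lowest located minimum, in electronic energy at ωB97M-V/def2-TZVP//B3LYP-D3(BJ)/def2-SVP in the gas phase.

The blind forecast of -22.0 kcal/mol for the reaction energy in electronic energy between the reactant and the product, each at its lowest located minimum at ωB97M-V/def2-TZVP//B3LYP-D3(BJ)/def2-SVP in the gas phase was 14.8 kcal/mol too high.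

The path shows a reaction energy that comes to -42.3 kcal/mol between the minima at the two ends of the path, in electronic energy at ωB97M-V/def2-TZVP//B3LYP-D3(BJ)/def2-SVP in the gas phase.

A second method gives a reaction energy that comes to -41.9 kcal/mol between the minima at the two ends of the path, in electronic energy at B3LYP-D3(BJ)/def2-SVP in the gas phase.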